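Which of the many numbers quoted for this one saddle point is "the barrier"?

Start with the step as drawn: `C/[CH:9]=[N+:8]1/CCC(=O)[N-:2]1.C[CH:5]=[O:1]>>C[C@H:9]1[N:8]2CCC(=O)[N:2]2[O:1][C@H:5]1C`. The left-hand molecule holds a five-membered ring. C9 stands outside that ring, carries a methyl group and is double-bonded to N8, which bears the positive charge. N2 bears the negative charge and is bonded to N8 and to the carbon of the ring's carbonyl group. In the right-hand molecule, C5 carries a methyl group and is double-bonded to O1. Two new bonds must form, C9-C5 and N2-O1, and C9-N8 and C5-O1 each drops to a single bond. As drawn, from left to right, this step is a 1,3-dipolar cycloaddition of an azomethine imine to a carbonyl group. This way round is one of two ways in which these two partners could add; calculation alone does not settle which way such partners take in an experiment. The saddle point in question has the exo shape.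

So what do we need to ask? How high is that saddle point? How does its height change from one kind of energy to the next? From where is it counted? And where does the step lead?

Now to the height: here the level is ωB97M-V/def2-TZVP//B3LYP-D3(BJ)/def2-SVP in the gas phase, energies are told in electronic energy and a barrier is measured from the separated molecules, save where something else is named. On that convention the step has a barrier of 24.8 kcal/mol at ωB97M-V/def2-TZVP//B3LYP-D3(BJ)/def2-SVP in the gas phase, in electronic energy, above the separated molecules.

Next comes a barrier of 27.5 kcal/mol at ωB97M-V/def2-TZVP//B3LYP-D3(BJ)/def2-SVP in the gas phase, in electronic energy with zero-point energy, above the separated molecules. Enthalpy is the next kind, with a barrier of 26.2 kcal/mol at ωB97M-V/def2-TZVP//B3LYP-D3(BJ)/def2-SVP in the gas phase, in enthalpy, above the separated molecules. Free energy comes after it, with a barrier of 40.9 kcal/mol at ωB97M-V/def2-TZVP//B3LYP-D3(BJ)/def2-SVP in the gas phase, in free energy (harmonic, 1 atm), above the separated molecules. The treatment of the low modes then gives a barrier of 41.1 kcal/mol at ωB97M-V/def2-TZVP//B3LYP-D3(BJ)/def2-SVP in the gas phase, in free energy (low modes after Grimme, 1 atm), above the separated molecules.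

The standard state of a free energy for dissolved molecules is the fixed concentration at which every species is taken to stand, in place of a fixed gas pressure. In that standard state the step has a barrier of 39.0 kcal/mol at ωB97M-V/def2-TZVP//B3LYP-D3(BJ)/def2-SVP in the gas phase, in free energy (harmonic, 1 M), above the separated molecules. The low modes after Grimme then give a barrier of 39.3 kcal/mol at ωB97M-V/def2-TZVP//B3LYP-D3(BJ)/def2-SVP in the gas phase, in free energy (low modes after Grimme, 1 M), above the separated molecules.

From where is all this counted? A second zero gives the step a barrier of 34.7 kcal/mol at ωB97M-V/def2-TZVP//B3LYP-D3(BJ)/def2-SVP in the gas phase, in electronic energy, above the complex of the two partners. Free energy from the same zero comes to a barrier of 38.5 kcal/mol at ωB97M-V/def2-TZVP//B3LYP-D3(BJ)/def2-SVP in the gas phase, in free energy (low modes after Grimme, 1 M), above the complex of the two partners. And how far apart do the two zeros lie? Counted from the complex of the two partners the barrier in electronic energy at B3LYP-D3(BJ)/def2-SVP in the gas phase is 11.8 kcal/mol higher than counted from the separated molecules. One caution: in a basis of this size each partner borrows the other's basis functions once the two are close, which lowers the complex and the transition state by a few kcal/mol against the separated molecules (basis-set superposition).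

Where does the step lead? The path has a reaction energy of 26.6 kcal/mol at B3LYP-D3(BJ)/def2-SVP in the gas phase, in electronic energy, between the minima at the two ends of the path. The step has a reaction energy of 20.5 kcal/mol at ωB97M-V/def2-TZVP//B3LYP-D3(BJ)/def2-SVP in the gas phase, in electronic energy, between the minima at the two ends of the path.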